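A: Begin at the reactant end, with every bond still as drawn. The molecule is `CC(C)O[C@H:3]([O:4][CH:1]=[CH2:5])[CH:2]=[CH2:9]`. C3 carries three things that matter: the isopropoxy oxygen, the vinyl group made of C2 and C9, and O4. O4 in turn carries the other vinyl group, C1 and C5.

B: So the chain to follow runs C5, C1, O4, C3, C2, C9. Where does it end up?

A: At `CC(C)O/[CH:3]=[CH:2]\[CH2:9][CH2:5][CH:1]=[O:4]`. C5-C9 forms and O4-C3 breaks. C1-O4 rises to a double bond, which gives the aldehyde. C3-C2 rises to a double bond, which gives the enol ether with the isopropoxy group still on C3. C5-C1 drops to a single bond, and C2-C9 drops to a single bond.

B: Six bonds on six atoms. What shape do the reacting atoms take at the saddle point?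

A: They form a ring of six atoms, a chair.

B: Then my questions. Where on the path does the transition state lie? How high is it? And do the new carbon-carbon bond and the departing carbon-oxygen bond change as a pair or one after the other?

A: Two conventions are needed to walk the path. For the bonds, bond orders are Wiberg bond orders in the IAO basis. For the energies, the level is B3LYP-D3(BJ)/def2-SVP in the gas phase and the energies are given in electronic energy, unless something else is named; a barrier is counted from the minimum at the reactant end of the path.

B: Fine. Take a point on the reactant side of the stretch. I want the distance between the two methylene ends, and the state of the link from C3 to O4.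

A: In the calculation, at 23% of the stretch of the path in which the bonds change the electronic energy at B3LYP-D3(BJ)/def2-SVP in the gas phase is 20.2 kcal/mol above the minimum at the reactant end of the path, with C5-C9 at 2.66 Å (bond order 0.11), O4-C3 at 1.79 Å (0.56).

B: Now locate the saddle point on that same scale.

A: By the computed path, the transition state lies at 41% of the stretch of the path in which the bonds change.

B: And its height?

A: The climb comes out as a 23.1 kcal/mol barrier in electronic energy above the minimum at the reactant end of the path at B3LYP-D3(BJ)/def2-SVP in the gas phase. On the same geometries the second level has a 29.7 kcal/mol barrier in electronic energy above the minimum at the reactant end of the path at ωB97M-V/def2-TZVP//B3LYP-D3(BJ)/def2-SVP in the gas phase.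

B: That leaves the sequence of the two bonds.

A: As for the sequence, along the path C5-C9 lags behind O4-C3.

B: Can that be pinned to places on the path?

A: Yes, for each bond separately. On the breaking side, O4-C3 is half changed at 31% of the stretch of the path in which the bonds change. On the forming side, C5-C9 is half changed at 61% of that stretch.

B: Is there any pause on the way, any second stage?

A: The computed profile is simple: the path has a single stage.

B: Then go to the product end. What I want to see there is the new link between C5 and C9, and how far O4 now stands from C3.

A: Close to the end of the stretch, at 98% of the stretch of the path in which the bonds change the electronic energy at B3LYP-D3(BJ)/def2-SVP in the gas phase is 5.0 kcal/mol below the minimum at the reactant end of the path, with C5-C9 at 1.68 Å (bond order 0.90), O4-C3 at 2.48 Å (0.03).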